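The bonds to be made and broken stand in the reaction as drawn, `C/[CH:7]=[CH:4]\[CH2:3][O:5]/[CH:1]=[CH:6]/c1ccc(F)cc1>>C[C@H:7]([CH:4]=[CH2:3])[C@H:6](c1ccc(F)cc1)[CH:1]=[O:5]`: C6-C7 forms and O5-C3 breaks. In the reactant O5 stands between C1 and C3. C6 carries the fluorophenyl group and C7 the methyl group, so the new bond joins two carbons that each bear a substituent. C1-O5 rises to a double bond and C3-C4 rises to a double bond. C6-C1 drops to a single bond and C4-C7 drops to a single bond. The step drawn here, read from left to right, is a Claisen-type [3,3]-sigmatropic rearrangement of an allyl vinyl or allyl aryl ether, sulfide or amine.

The saddle point and the minima on both sides were optimised at B3LYP-D3(BJ)/def2-SVP in the gas phase, and every other level named below is a single point on those structures. At the saddle point the reacting atoms form a ring of six atoms, a boat. How high is the barrier to this step, and how far does that number differ from level to level?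

Energies are given in electronic energy at B3LYP-D3(BJ)/def2-SVP in the gas phase and a barrier is counted from the reactant at its lowest located minimum, unless something else is named. For the geometry's own level, the calculation arrives at a barrier of 29.3 kcal/mol above the reactant at its lowest located minimum, in electronic energy at B3LYP-D3(BJ)/def2-SVP in the gas phase. A first single point on those structures yields a barrier of 31.7 kcal/mol above the reactant at its lowest located minimum, in electronic energy at B3LYP/6-31G(d)//B3LYP-D3(BJ)/def2-SVP in the gas phase. A second single point yields a barrier of 37.4 kcal/mol above the reactant at its lowest located minimum, in electronic energy at ωB97X-D/def2-SVP//B3LYP-D3(BJ)/def2-SVP in the gas phase.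

Now the two ends of the path, the reactant and the product. The geometry's own level places between them a reaction energy of -11.9 kcal/mol between the reactant and the product, each at its lowest located minimum, in electronic energy at B3LYP-D3(BJ)/def2-SVP in the gas phase. The first single point yields a reaction energy of -9.0 kcal/mol between the reactant and the product, each at its lowest located minimum, in electronic energy at B3LYP/6-31G(d)//B3LYP-D3(BJ)/def2-SVP in the gas phase. The second yields a reaction energy of -14.8 kcal/mol between the reactant and the product, each at its lowest located minimum, in electronic energy at ωB97X-D/def2-SVP//B3LYP-D3(BJ)/def2-SVP in the gas phase.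

What separates each barrier from the one at the geometry's own level? Going from B3LYP-D3(BJ)/def2-SVP to B3LYP/6-31G(d)//B3LYP-D3(BJ)/def2-SVP, in electronic energy in the gas phase, raises the barrier, counted from the reactant at its lowest located minimum, by 2.4 kcal/mol. For the second single point, going from B3LYP-D3(BJ)/def2-SVP to ωB97X-D/def2-SVP//B3LYP-D3(BJ)/def2-SVP, in electronic energy in the gas phase, raises the barrier, counted from the reactant at its lowest located minimum, by 8.1 kcal/mol.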